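Take the drawing first: `C[SiH:9](C)[C@H:6]1[CH:4]=[CH:8][CH:3]=[C:5]1c1ccc(Cl)cc1>>C[SiH:9](C)[C@@H:4]1[CH:6]=[C:5](c2ccc(Cl)cc2)[CH:3]=[CH:8]1`. The ring has five carbon atoms. The dimethylsilyl group sits on C6, which also carries a hydrogen, and C6 is the one saturated carbon of the ring. On one side of C6 stands C5, which bears the chlorophenyl ring; on the other side stands C4, which bears only hydrogen. The silicon ends up on C4, so the carbon with the aryl group is passed over. Si9-C4 forms and Si9-C6 breaks. C6-C5 rises to a double bond and C8-C3 rises to a double bond, while C4-C8 and C3-C5 each drop to a single bond. As drawn, from left to right, this step is a [1,5]-sigmatropic shift of a silyl group around a cyclopentadiene ring.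

Three questions stay open for anyone planning around this compound. How high is the saddle point between these two structures? When someone quotes a barrier for it, which number is meant, and how far apart do the different quotes stand? And where does the step lead in energy?

A barrier means nothing until its terms are stated. Energies are given in electronic energy at ωB97M-V/def2-TZVP//B3LYP-D3(BJ)/def2-SVP in the gas phase, unless something else is named, and a barrier is counted from the reactant at its lowest located minimum. On that footing, the step has a 14.1 kcal/mol barrier in electronic energy above the reactant at its lowest located minimum at ωB97M-V/def2-TZVP//B3LYP-D3(BJ)/def2-SVP in the gas phase. That is the bare number, the starting point for every other quote. Zero-point energy is the vibrational energy a molecule keeps even at absolute zero. With that term included, the step shows a 13.8 kcal/mol barrier in electronic energy with zero-point energy above the reactant at its lowest located minimum at ωB97M-V/def2-TZVP//B3LYP-D3(BJ)/def2-SVP in the gas phase.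

Enthalpy is the next quote. The same saddle point carries a 13.4 kcal/mol barrier in enthalpy above the reactant at its lowest located minimum at ωB97M-V/def2-TZVP//B3LYP-D3(BJ)/def2-SVP in the gas phase. Going from electronic energy to enthalpy at B3LYP-D3(BJ)/def2-SVP in the gas phase moves the barrier, counted from the reactant at its lowest located minimum, by 0.7 kcal/mol, which counts as about the same.

Free energy comes next, in its plain harmonic form. Here the step has a 14.4 kcal/mol barrier in free energy (harmonic, 1 atm) above the reactant at its lowest located minimum at ωB97M-V/def2-TZVP//B3LYP-D3(BJ)/def2-SVP in the gas phase. With the low modes handled after Grimme, the calculation reports a 14.3 kcal/mol barrier in free energy (low modes after Grimme, 1 atm) above the reactant at its lowest located minimum at ωB97M-V/def2-TZVP//B3LYP-D3(BJ)/def2-SVP in the gas phase.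

The standard state is the last item to change. The harmonic quote then becomes a 14.4 kcal/mol barrier in free energy (harmonic, 1 M) above the reactant at its lowest located minimum at ωB97M-V/def2-TZVP//B3LYP-D3(BJ)/def2-SVP in the gas phase. The Grimme quote becomes a 14.3 kcal/mol barrier in free energy (low modes after Grimme, 1 M) above the reactant at its lowest located minimum at ωB97M-V/def2-TZVP//B3LYP-D3(BJ)/def2-SVP in the gas phase.

Now for where the step leads. The step has a reaction energy of 1.9 kcal/mol in electronic energy between the minima at the two ends of the path at B3LYP-D3(BJ)/def2-SVP in the gas phase. It also shows a reaction energy of 1.0 kcal/mol in electronic energy between the minima at the two ends of the path at ωB97M-V/def2-TZVP//B3LYP-D3(BJ)/def2-SVP in the gas phase.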